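Notes on this step, for later. Reaction as drawn: `C[N-:6][N+:2]#[C:1]C(F)(F)F.C[C@@H](C(F)F)[CH:5]=[O:9]>>C[C@@H](C(F)F)[C@H:5]1[N:6](C)[N:2]=[C:1](C(F)(F)F)[O:9]1`.

Start with the left partner, `C[N-:6][N+:2]#[C:1]C(F)(F)F`. N6 carries a methyl group and the formal negative charge. N2, next to it, carries the formal positive charge and has no substituent of its own. C1 is triple-bonded to N2 and carries the trifluoromethyl group. The right partner, `C[C@H]([CH:5]=[O:9])C(F)F`, is an aldehyde: C5 is double-bonded to O9 and holds one hydrogen, and next to C5 sits a stereocentre with a methyl group, a difluoromethyl group and a hydrogen. So the groups on the reacting atoms are methyl on N6, trifluoromethyl on C1 and that branched carbon on C5, while N2 has no group and O9 has only C5.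

The step drawn here, read from left to right, is a 1,3-dipolar cycloaddition of a nitrile imine to a carbonyl group.

Reading the two sides against each other, two bonds form: C1-O9 and N6-C5. In the same drawing C1-N2 drops to a double bond and O9-C5 drops to a single bond. The formal charges on N6 and N2 are gone on the right-hand side, and N6 now carries three substituents: the methyl group, N2 and C5. The product ring has five atoms, C5, N6, N2, C1 and O9, with the trifluoromethyl group on C1 and the branched side chain on C5. C5 is a new stereocentre, drawn with one definite configuration. The drawing leaves open how high the climb is, where the transition state stands on the path, and how the two new bonds relate in time.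

Conventions for these notes, to keep straight later. Unless something else is named, an energy here is an electronic energy at B3LYP-D3(BJ)/def2-SVP in the gas phase and a barrier is counted from the complex of the two partners. The charges are IAO charges and the bond orders are of Wiberg's kind, in the IAO basis.

The pairs to watch are C1 with O9 and N6 with C5. 3% into the stretch of the path in which the bonds change, the electronic energy at B3LYP-D3(BJ)/def2-SVP in the gas phase stands at 3.9 kcal/mol above the complex of the two partners; C1-O9 is 2.52 Å long (bond order 0.05), N6-C5 is 2.46 Å long (0.11).

Where on the path does the transition state lie? The transition state comes at 44% of the stretch of the path in which the bonds change. And how far have the two forming bonds got there? The two forming bonds have made 26% of their change in bond order at the transition state, on average: by that measure (under 40% early, over 60% late) it is early; where it lies on the way, in per cent of the stretch, is another measure. How high is that saddle point? The calculation gives an 8.3 kcal/mol barrier at B3LYP-D3(BJ)/def2-SVP in the gas phase, in electronic energy, above the complex of the two partners. Right beside it stands a 10.4 kcal/mol barrier at ωB97M-V/def2-TZVP//B3LYP-D3(BJ)/def2-SVP in the gas phase, in electronic energy, above the complex of the two partners.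

Do C1-O9 and N6-C5 change in one go, or one after the other? Along the path N6-C5 and C1-O9 change together. The path runs in one stage.

Now the same two pairs again, C1 with O9 and N6 with C5, on the far side of the saddle point. 76% into the stretch of the path in which the bonds change, the electronic energy at B3LYP-D3(BJ)/def2-SVP in the gas phase stands at 7.7 kcal/mol below the complex of the two partners; C1-O9 is 1.69 Å long (bond order 0.72), N6-C5 is 1.82 Å long (0.72). From the point at 76% of that stretch the energy has 38.9 kcal/mol yet to fall to the minimum at the product end of the path. The calculation gives a reaction energy of -46.6 kcal/mol at B3LYP-D3(BJ)/def2-SVP in the gas phase, in electronic energy, between the minima at the two ends of the path.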